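Start with the drawing, `C[Si](C)(C)C[N+:4]([BH-:3](C)C)=[CH2:7]>>C[Si](C)(C)C[N:4]([B:3](C)C)[CH3:7]`: on the left N4 bears a trimethylsilylmethyl group and a double bond to C7, a bare methylene end, while B3 bears two methyl groups and H3. As drawn, from left to right, this step is a hydride shift from boron to carbon in the Lewis adduct of a borane and an imine. The step starts from the Lewis adduct of the borane and the imine, and the B-N bond stays; the saddle point and the path are computed here for that adduct alone, in the gas phase. Note for later: the reactant is neutral overall, yet it carries two formal charges on neighbouring atoms, plus on N4 and minus on B3. B3 has four neighbours here: two methyl carbons, H3 and N4. The silicon stands one carbon away from N4 and carries three methyl groups. Now the change itself. H3 passes from B3 to C7: the B3-H3 bond breaks and the H3-C7 bond forms. The C7-N4 bond drops to a single bond. On the right, C7 is a methyl group on N4, with H3 as one of its three hydrogens. B3 has three neighbours as drawn, two methyl carbons and N4, and it is an uncharged boron. N4 is uncharged too, with three single bonds, to B3, to C7 and to the methylene carbon next to silicon. Barriers are told in electronic energy, at B3LYP-D3(BJ)/def2-SVP; as its zero a barrier has the reactant at its lowest located minimum; the geometries are those optimised in the gas phase, and a solvent model enters by single-point energies on them. For this step the calculation gives a barrier of 29.5 kcal/mol in the gas phase and of 31.2 kcal/mol in a conductor-like polarizable continuum model of acetonitrile, a shift of +1.7 kcal/mol with the change of medium. Looking at all 108 counted steps of this class, the barrier shifts by a median of +2.7 kcal/mol, in eight of ten steps by +1.9 kcal/mol to +3.3 kcal/mol; this step is one of the counted; it lies below that span. Where a further step of this class comes in, the estimate of the barrier in the conductor-like model of acetonitrile is the value in the gas phase plus 2.7 kcal/mol, plus or minus 0.8 kcal/mol, the span's greatest distance from the median; such a margin leaves the continuum model's own error aside. For the step at hand, 29.5 kcal/mol plus 2.7 kcal/mol gives 32.2 kcal/mol; in the conductor-like model of acetonitrile the calculation finds 31.2 kcal/mol, so that 1.0 kcal/mol lies between the two, outside the margin; without the 2.7 kcal/mol of the rule the gap is 1.7 kcal/mol.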